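Which bonds have to be made and broken in `C[C:6]1=[CH:1][C:7](=O)[C@:4]1(C)c1ccncc1>>C/[C:6]([CH:1]=[C:7]=O)=[C:4](/C)c1ccncc1`, and how high is the barrier?

The bond to break is C7-C4, the ring bond between the carbonyl carbon C7 and the quaternary carbon C4. C7-C1 rises to a double bond, C6-C4 rises to a double bond, and C1-C6 drops to a single bond. The step drawn here, read from left to right, is an electrocyclic ring opening of a cyclobutenone to a vinylketene.

Now take the reactant piece by piece. It is a four-membered ring holding one carbon-carbon double bond and one ketone group. Going round the ring, the atoms are C6, C1, C7 and C4. C6 carries a methyl group and is joined to C1 by the ring's double bond. C1 carries a single hydrogen. C7 carries the ketone oxygen and no other substituent. C4 is the stereocentre of the molecule: it carries a methyl group and a pyridine ring, bound through the ring carbon opposite the pyridine nitrogen, and its other two bonds go to C6 and C7. No bond of the pyridine ring changes, and the two methyl groups stay on C6 and C4.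

The product is an open chain. New in it are the ketene unit, in which C7 is double-bonded to both C1 and its oxygen, and the double bond C6-C4, across which the two methyl groups stand trans. C4 now bears its methyl group and the pyridine ring in addition to that double bond, and it is a stereocentre no longer.

The geometries come from B3LYP-D3(BJ)/def2-SVP; the barriers, electronic energies in the gas phase, count from the minimum at the reactant end of the path. From B3LYP-D3(BJ)/def2-SVP to B3LYP-D3(BJ)/def2-TZVP this step's barrier goes from 24.7 kcal/mol to 23.3 kcal/mol: by -1.4 kcal/mol. Among the 91 steps of its class computed alike the median move is -1.4 kcal/mol; between -1.9 kcal/mol and -1.1 kcal/mol lie eight of ten: this step lies inside that span. What to allow for on a next step of this class computed alike: 0.5 kcal/mol around the barrier at B3LYP-D3(BJ)/def2-SVP with the class's median added, as in eight of ten or more of these steps. For this step too the sum came within the allowance: 23.3 kcal/mol, 0.0 kcal/mol from its barrier at B3LYP-D3(BJ)/def2-TZVP.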